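I start at the reactant end, where every bond is as drawn. Here is the step: `CO[B:9](OC)[CH2:6][C:1]#[CH:3].C1COC([CH:5]=[O:2])O1>>CO[B:9](OC)[O:2][C@@H:5](C1OCCO1)[CH:3]=[C:1]=[CH2:6]`. The step drawn here, read from left to right, is a propargylboration of an aldehyde, in which the far end of the triple bond takes the carbonyl carbon over a ring of six.

I take the left partner. The boron B9 carries two methoxy groups and the methylene carbon C6. C6 is joined to C1, and C1 is triple-bonded to C3, the terminal carbon with its one hydrogen. Now the right partner. C5 is double-bonded to O2 and carries one hydrogen. C5 is also bonded to a ring of five atoms, three carbons and two oxygens.

I cross the arrow. O2 is bonded to B9 and to C5. C5 is bonded to C3 and keeps its ring. C3 is double-bonded to C1, and C1 is double-bonded to C6. B9 ends up with three oxygens: O2 and the two methoxy oxygens.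

So I count. Two bonds form, C3-C5 and B9-O2. One bond breaks, C6-B9. C1-C6 rises to a double bond. O2-C5 drops to a single bond. C3-C1 is triple on the left and double on the right. The methoxy groups stay on B9 in the drawing. I walk round the reacting atoms: B9, O2, C5, C3, C1, C6, and back to B9. That is the ring of six.

Now I need numbers, and I fix what they mean. Unless something else is named, an energy here is an electronic energy at B3LYP-D3(BJ)/def2-SVP in the gas phase, and a barrier is counted from the complex of the two partners. For the bonds, the bond orders are of Wiberg's kind, in the IAO basis.

I commit to three pairs of atoms and keep my eye on them: B9 and O2, C3 and C5, C6 and B9. At 25% of the stretch of the path in which the bonds change the electronic energy at B3LYP-D3(BJ)/def2-SVP in the gas phase is 5.5 kcal/mol above the complex of the two partners, with C3-C5 at 2.73 Å (bond order 0.06), B9-O2 at 1.91 Å (0.33), C6-B9 at 1.64 Å (0.85).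

Where does the transition state lie? The transition state comes at 51% of the stretch of the path in which the bonds change. At that spot I go back to B9, O2, C3, C5 and C6. At 51% of the stretch of the path in which the bonds change the electronic energy at B3LYP-D3(BJ)/def2-SVP in the gas phase is 7.8 kcal/mol above the complex of the two partners, with C3-C5 at 2.31 Å (bond order 0.23), B9-O2 at 1.61 Å (0.62), C6-B9 at 1.72 Å (0.71).

The point at 51% of that stretch is not the path's end: its energy stands 52.3 kcal/mol above the minimum at the product end of the path. Next comes a reaction energy in electronic energy between the minima at the two ends of the path at B3LYP-D3(BJ)/def2-SVP in the gas phase that comes to -44.5 kcal/mol.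

Do the bonds change together, or one after the other? Along the path B9-O2 changes before C6-B9. The path runs in two stages through a single transition state, with no minimum between them.

Which has come further at the transition state, B9-O2 or C6-B9? At the transition state, B9-O2 is further along than C6-B9. And B9-O2 against C3-C5? B9-O2 is further along than C3-C5 at the transition state.

How far have the three drawn bonds gone there on average? The three forming and breaking bonds have made 34% of their change in bond order at the transition state, on average: by that measure (under 40% early, over 60% late) it is early; where it lies on the way, in per cent of the stretch, is another measure.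

How high is the climb? The calculation gives a barrier in electronic energy above the complex of the two partners at B3LYP-D3(BJ)/def2-SVP in the gas phase that comes to 7.8 kcal/mol. Beside it stands a barrier in electronic energy above the complex of the two partners at ωB97M-V/def2-TZVP//B3LYP-D3(BJ)/def2-SVP in the gas phase that comes to 10.5 kcal/mol.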